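`c1ccc([C:2]#[N+:9][N-:4][CH:1]=[CH2:3])cc1`

A phenyl group sits on C2 and a vinyl group on N4 in the reaction as drawn: `c1ccc([C:2]#[N+:9][N-:4][CH:1]=[CH2:3])cc1>>c1ccc([C:2]2=[N:9][N:4]=[CH:1][CH2:3]2)cc1`. The step drawn here, read from left to right, is a 1,5-electrocyclisation of an N-vinyl nitrile imine.

The reactant `[CH2:3]=[CH:1][N-:4][N+:9]#[C:2]c1ccccc1` is an open chain of five heavy atoms with the phenyl group at one end. Reading along the chain from that group, C2 is tied to N9 by a triple bond, N9 carries the formal plus charge, N4 carries the formal minus charge, and a single bond joins N4 to C1. C1 bears one hydrogen and is double-bonded to C3, and C3 is the methylene end of the chain, with two hydrogens. C2 bears no hydrogen: its neighbours are the phenyl carbon and N9. No other substituent stands on any of the five chain atoms. The two ends of the chain are C2 and C3, and a ring can close only between them.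

Nothing leaves and nothing is added: both sides of the arrow hold the same atoms. C2-C3 is the one bond that forms, and no bond breaks. C2-N9 goes from a triple bond to a double bond, C1-C3 drops to a single bond, and N4-C1 rises to a double bond. N4-N9 is drawn as a single bond on both sides of the arrow. The product `[CH:1]1=[N:4][N:9]=[C:2](c2ccccc2)[CH2:3]1` is a neutral five-membered ring with its two nitrogens side by side, free of formal charges. C2 still bears the phenyl group, and C3 is now a ring methylene between C2 and C1.

Both barriers are electronic energies in the gas phase, counted from the reactant at its lowest located minimum, on geometries from B3LYP-D3(BJ)/def2-SVP. The barrier of this step: 17.6 kcal/mol at B3LYP-D3(BJ)/def2-SVP; 13.5 kcal/mol at ωB97M-V/def2-TZVP; the move, -4.1 kcal/mol. Over 52 steps of the class, computed alike, that change has a median of -3.2 kcal/mol; its middle eight tenths run from -4.3 kcal/mol to -2.9 kcal/mol: this step lies inside that span. A next step of this class computed alike: its barrier at B3LYP-D3(BJ)/def2-SVP plus the class's median, give or take 1.1 kcal/mol, is what to expect at ωB97M-V/def2-TZVP: it held in eight of ten or more of these steps. For this step the sum is 14.4 kcal/mol and the barrier at ωB97M-V/def2-TZVP 13.5 kcal/mol: 0.9 kcal/mol apart, within the allowance; taken as it is, the barrier at B3LYP-D3(BJ)/def2-SVP misses that at ωB97M-V/def2-TZVP by 4.1 kcal/mol; this step is one of the 52 steps counted.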